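`[BH3-:7][NH3+:1].c1ccc(/[N:9]=[CH:8]/C2CC2)cc1>>[BH2:7][NH2:1].c1ccc([NH:9][CH2:8]C2CC2)cc1`

`[BH3-:7][NH3+:1].c1ccc(/[N:9]=[CH:8]/c2ccco2)cc1>>[BH2:7][NH2:1].c1ccc([NH:9][CH2:8]c2ccco2)cc1`

The pair shown is made of two reactions of a single class: from left to right as drawn, a transfer of two hydrogens from an amine borane to an imine each time.

The single change between the two structures is the group on C8: the cyclopropyl member has a cyclopropyl ring there, a three-membered carbon ring, and the 2-furyl member has a 2-furyl ring, a five-membered ring with one oxygen atom, joined through the carbon next to that oxygen. On the left-hand side of each reaction stand two molecules: ammonia borane, with a formal negative charge on B7 and a formal positive charge on N1, and an imine, in which C8 and N9 share a double bond. On the right-hand side stand two neutral molecules: an aminoborane, which holds B7 and N1, and an amine, which holds C8 and N9. The right-hand side has two bonds that the left-hand side lacks: H1-N9 and H7-C8 form. Two bonds of the left-hand side are gone: H1-N1 and B7-H7 break. C8-N9 drops to a single bond. The changed group belongs to the molecule that holds C8 and N9, on the left-hand side and on the right-hand side alike. On both sides it is bonded directly to C8, one of the atoms whose bonds change, and it stands next to N9.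

The four reaction energies are computed at B3LYP-D3(BJ)/def2-SVP for the gas phase; the same structures, optimised at B3LYP-D3(BJ)/def2-SVP, are used for both kinds of energy, and the harmonic frequencies come from that level; both reaction energies are defined alike: the difference between the separate, relaxed molecules of the two sides, with the left-hand side subtracted; two reaction energies within 1.0 kcal/mol of each other are too close to call; otherwise the more negative one is named as the lower; free energy is meant at 298.15 K, with each molecule as an ideal gas at 1 atm.

The cyclopropyl member's reaction energy in electronic energy amounts to -28.6 kcal/mol, the 2-furyl member's to -26.3 kcal/mol; the two differ by 2.3 kcal/mol, with the cyclopropyl member the lower.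

In free energy the cyclopropyl member shows a reaction energy of -26.9 kcal/mol, the 2-furyl member one of -25.5 kcal/mol; the cyclopropyl member's reaction energy is the lower of the two, by 1.4 kcal/mol.

The 2-furyl member's reaction energy less the cyclopropyl member's equals the energy of an exchange on paper, in which the 2-furyl member's reaction runs forwards and the cyclopropyl member's backwards.

On going from electronic energy to free energy the reaction energy of the cyclopropyl member shifts by +1.7 kcal/mol, the one of the 2-furyl member by +0.8 kcal/mol; the difference between the two changes by 0.9 kcal/mol, from +2.3 kcal/mol to +1.4 kcal/mol.

In this class, where 151 pairs of 125 reactions are counted, the median shift of a reaction energy is 2.0 kcal/mol in size, the median change of a difference 0.4 kcal/mol; eight in ten differences change by 0.8 kcal/mol or less; for the 95 pairs that can be ranked in electronic energy, the ranking in free energy is the same in 83, reversed in none and too close to call in 12; this pair is part of that count.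

Given a further pair from this class, carry the difference in electronic energy over unchanged; eight times out of ten the difference in free energy lies within 0.8 kcal/mol of that; the lower member stays the lower in 83 of 95 pairs that can be ranked; single reaction energies are shifted at least twice as much, 2.0 kcal/mol against 0.4 kcal/mol in the median; agreement between the two settings is counted; the accuracy of the harmonic treatment is a separate matter.

In this pair the difference changes by 0.9 kcal/mol, outside the rule's 0.8 kcal/mol; in electronic energy as in free energy, the lower reaction energy belongs to the cyclopropyl member.

How often such an estimate holds was counted on some computed cases of the class; for further cases it may hold less often.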